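A: Seeing the structures, the forecaster thought of an alkyl shift joined to a ring closure. The reactant is `C[CH2:4][C:1](=O)[C:5](C)=[C:8]=N` and the product is `[H]/N=C1\C(=O)C1(C)CC`.

B: Which bonds change, as drawn?

A: C4-C1 breaks. C4-C5 forms. C1-C8 forms, so C1, C5 and C8 make a three-membered ring in the product. The reacting atoms C1, C4, C5 and C8 form a ring of four atoms at the transition state.

B: How did the forecaster reason from there?

A: The forecaster pictured C4 bridging C1 and C5 at the transition state. The forecaster reasoned that the small ring with its two exocyclic double bonds would cost a great deal. It reasoned that the transition state should therefore be late, and it expected C4 to stand closer to C5 than to C1. The forecaster judged the shift with ring closure to be demanding, and it expected the barrier to say so.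

B: And the two distances to C4?

A: The forecaster expected C4-C1 to be stretched beyond a normal single bond. It expected C4-C5 to be somewhat shorter than that.

B: Then the geometry. What does the saddle point look like?

A: The calculation gives 2.44 Å for C4-C5 and 1.57 Å for C1-C8 and 2.18 Å for C4-C1 at the transition state.

B: How are bond orders defined here?

A: In this text bond orders are Wiberg bond orders in the IAO basis and charges are IAO charges, at B3LYP-D3(BJ)/def2-SVP on the data set's geometries. The calculation gives a C4-C5 bond order of 0.27 at the transition state and a C4-C1 bond order of 0.25. For the ring-closing bond it gives a C1-C8 bond order of 0.75.

B: How far has each bond changed?

A: For the bond from C4 to its new partner, C4-C5 stands at 27% of its change in bond order. For the other two, C1-C8 stands at 77% of its change in bond order, and C4-C1 stands at 74% of its change in bond order.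

B: So C4-C5 against each of the others?

A: The calculation finds that at the transition state, C4-C5 is less advanced than C1-C8. Likewise at the transition state, C4-C1 is further along than C4-C5. Over all three, on average the three forming and breaking bonds stand at 60% of their change in bond order at the transition state.

B: What about charge on the migrating carbon and on the carbonyl carbon?

A: The calculation gives a charge of -0.17 e on C4 and a charge of 0.29 e on C1.

B: Now the energies. What is the convention?

A: For what comes next, unless something else is named, an energy here is an electronic energy at B3LYP-D3/TZVP in the gas phase, and a barrier is counted from the reactant as the data set optimised it on its own. Bond orders and charges are ours, at B3LYP-D3(BJ)/def2-SVP on the geometries of the RGD1 data set; the energies are that set's own, at B3LYP-D3/TZVP; the set assigned the saddle point to this reaction with a trained classifier, and it reports no path followed from it at a DFT level.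

B: How high is the barrier?

A: The calculation gives a barrier in electronic energy at B3LYP-D3/TZVP in the gas phase (above the reactant as the data set optimised it on its own) that comes to 93.9 kcal/mol.

B: And the two sides against each other?

A: The calculation gives a reaction energy in electronic energy at B3LYP-D3/TZVP in the gas phase (between the molecules of the two sides, each as the data set optimised it on its own) that comes to 40.1 kcal/mol. For the way back it gives a reverse barrier in electronic energy at B3LYP-D3/TZVP in the gas phase (above the product as the data set optimised it on its own) that comes to 53.8 kcal/mol.

B: Take the verdicts one at a time. The barrier?

A: On the barrier: the blind forecast of 50.0 kcal/mol for the barrier in electronic energy at B3LYP-D3/TZVP in the gas phase (above the reactant as the data set optimised it on its own) came out 43.9 kcal/mol too low.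

B: The position of the transition state?

A: On that point: the blind forecast that the transition state would be late does not hold: the saddle point is central.

B: The forming bond to C4?

A: On C4-C5: the blind forecast of 1.90 Å for C4-C5 at the transition state came out 0.54 Å too short.

B: And the breaking one?

A: On C4-C1: the forecast of 2.10 Å for C4-C1 came out 0.08 Å too short, which counts as a hit.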